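Bonds to make in `N#C[C:9]#[N+:2][O-:6].CO/[CH:3]=[CH:5]\C>>CO[C@@H:3]1[C:9](C#N)=[N:2][O:6][C@@H:5]1C`: C9-C3 and O6-C5. As drawn, from left to right, this step is a 1,3-dipolar cycloaddition of a nitrile oxide to an alkene.

Notes on the nitrile oxide: C9 carries a cyano group and is triple-bonded to N2, N2 has the formal plus charge, and O6 has the formal minus charge. Notes on the alkene: C3 and C5 share the double bond and each has one hydrogen. C3 carries a methoxy group, C5 carries a methyl group, and these two groups are drawn cis. C9-C3 joins the cyano-bearing carbon to the methoxy-bearing carbon. O6-C5 puts the oxide oxygen on the methyl-bearing carbon. In the same step, C9-N2 drops to a double bond and C3-C5 drops to a single bond. The product is a neutral five-membered ring, running C3, C9, N2, O6, C5 and back to C3, with formal charges on none of its atoms. C3 and C5 are drawn as stereocentres in the product, and C9 still has the cyano group beside its double bond to N2.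

A barrier is counted from the separated molecules; every structure stays as optimised in the gas phase; a solvent model changes the energy alone; all barriers rest on electronic energies from B3LYP-D3(BJ)/def2-SVP. The barrier of this step is 9.6 kcal/mol in the gas phase, 10.0 kcal/mol in a conductor-like polarizable continuum model of toluene; that makes a shift of +0.4 kcal/mol. Across the 1,540 steps counted in this class, the median of the shifts is +0.9 kcal/mol, and +0.5 kcal/mol to +1.5 kcal/mol is the span of eight in ten; this step belongs to those counted and lies below that span. For a further step that belongs to this class, the barrier in the conductor-like model of toluene is estimated as the one in the gas phase plus 0.9 kcal/mol; the margin that goes with the estimate is 0.6 kcal/mol (so far does the span reach from its median); the margin tells how well the one medium's barrier can stand in for the other's, nothing on the continuum model's accuracy; with 0.6 kcal/mol of margin on 0.9 kcal/mol, eight cases of ten share the sign of the shift, while its size runs from +0.5 kcal/mol to +1.5 kcal/mol. This step's barrier by the rule is 9.6 kcal/mol plus 0.9 kcal/mol, which is 10.5 kcal/mol; the barrier computed in the conductor-like model of toluene is 10.0 kcal/mol, and that leaves 0.5 kcal/mol, inside the margin; had nothing been added, only 0.4 kcal/mol would lie between the two: this step is served better without the rule; a step past the span's end nearer the median may still be inside the margin, which goes by the longer side.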